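The problem as it is set: propanal and the carbodiimide exchange two hydrogen atoms in the step `O=C[CH2:3][CH3:5].N=[C:9]=[NH:6]>>O=C[CH:3]=[CH2:5].[H]/N=[CH:9]/[NH2:6]`. How high is the barrier, and where between the two sides does the transition state stand? On the convention wanted: energies are given in electronic energy at B3LYP-D3/TZVP in the gas phase, unless something else is named, and a barrier is counted from the separate reactants, each as the data set optimised it on its own. The energies are the RGD1 data set's own, at B3LYP-D3/TZVP; the set assigned the saddle point to this reaction with a trained classifier and reports no path followed from it at a DFT level; bond orders and charges are ours, at B3LYP-D3(BJ)/def2-SVP on the data set's geometries.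

Which bonds change? In the reactant `O=C[CH2:3][CH3:5]`, H3 is bonded to C3, the carbon next to the carbonyl group, and H5 is bonded to the methyl carbon C5. In the products, the former H3 is bonded to C9 and the former H5 to N6 of the amidine `[H]/N=[CH:9]/[NH2:6]`. H3-C3 breaks and H5-C5 breaks; C9-H3 forms and N6-H5 forms. C3-C5 rises to a double bond, and N6-C9 drops to a single bond. The other product is `C=CC=O`.

What does the saddle point look like? The six reacting atoms C3, C5, H5, N6, C9 and H3 close a ring, with each hydrogen held between the atom it is bonded to in the reactant and the atom it is bonded to in the product.

How long are the partial bonds to hydrogen? The forecaster reasoned that N6 carries a lone pair and is the more basic end of the acceptor, so that H5 should behave like a proton and H5-C5 should be clearly stretched. It reasoned that H3 would go to C9 like a hydride, and that the carbonyl group beside C3 should make H3 reluctant to leave in that manner. The forecaster therefore expected C9-H3 to be the longer and less formed of the contacts.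

The calculation gives C9-H3 at 1.34 Å and N6-H5 at 1.31 Å and H3-C3 at 1.38 Å and H5-C5 at 1.36 Å at the transition state. On the forming bond to carbon: the forecast of 1.48 Å for C9-H3 came out 0.14 Å too long, which counts as a hit. On the breaking bond at the methyl carbon: the forecast of 1.38 Å for H5-C5 came out 0.02 Å too long, which counts as a hit.

How far has each bond come? For what follows, charges are IAO charges and bond orders are Wiberg bond orders in the IAO basis, at B3LYP-D3(BJ)/def2-SVP on the data set's geometries. On the two forming bonds: C9-H3 has made 51% of its change in bond order at the transition state, and N6-H5 has made 49% of its change in bond order. On the two breaking bonds: H3-C3 has made 51% of its change in bond order, and H5-C5 has made 52% of its change in bond order. Within the forming pair, C9-H3 and N6-H5 are about equally far along at the transition state. The two heavy-atom bonds of the ring appear as C3-C5 with a bond order of 1.28 at the transition state and N6-C9 with a bond order of 1.50. The calculation places the saddle point plainly: this is a central transition state.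

How do the hydrogens look in charge? The calculation gives a charge of 0.10 e on H3 at the transition state and a charge of 0.20 e on H5.

How high is the barrier? The forecaster argued that two strong carbon-hydrogen bonds would have to be loosened in one event. It thought that conjugation of the carbonyl group with the developing double bond should ease that cost somewhat. The forecaster assumed that the two sides would lie close in energy, and it guessed a barrier on those grounds.

The calculation gives a barrier of 57.9 kcal/mol in electronic energy at B3LYP-D3/TZVP in the gas phase (above the separate reactants, each as the data set optimised it on its own). Held against that number, the blind forecast of 43.0 kcal/mol for the barrier in electronic energy at B3LYP-D3/TZVP in the gas phase (above the separate reactants, each as the data set optimised it on its own) came out 14.9 kcal/mol too low.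

How do the two sides compare in energy? The calculation gives a reaction energy of 7.2 kcal/mol in electronic energy at B3LYP-D3/TZVP in the gas phase (between the molecules of the two sides, each as the data set optimised it on its own). At this level, the calculation puts the step further uphill than the forecaster assumed. For the back reaction it gives a 50.7 kcal/mol reverse barrier in electronic energy at B3LYP-D3/TZVP in the gas phase (above the separate products, each as the data set optimised it on its own).

In short: a barrier of 57.9 kcal/mol in electronic energy at B3LYP-D3/TZVP in the gas phase (above the separate reactants, each as the data set optimised it on its own); a central transition state.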